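Look at the open chain `N/[CH:4]=[CH:8]\[C:2](O)=[C:1](/N)O` and read off what hangs on the reacting atoms. C4 is a terminal carbon carrying one hydrogen and an amino group. C8 next to it carries only a hydrogen. C2 bears a hydroxy group, and C1, the other terminus, bears both an amino group and a hydroxy group. The four carbons make a chain, C4 to C8 to C2 to C1, drawn with double bonds at both ends. The product is `N[C@H:4]1[CH:8]=[C:2](O)[C@@:1]1(N)O`, a ring of four carbons.

Which bonds must change? C1-C4 forms, and that closes the ring. C1-C2 drops to a single bond. C8-C4 drops to a single bond too. C2-C8 rises to a double bond. No bond breaks outright, and the reacting atoms at the transition state form a ring of four atoms.

What would somebody say who had only these drawings? The forecaster reasoned that closing an open chain into a small ring costs energy and gives up the conjugation of the chain. It reasoned that the amino and hydroxy groups stabilize the open form, and that this stabilization would be lost once C1 and C4 become saturated. The forecaster concluded that the barrier would be high. It expected a transition state that looks like the product, with the termini already turned toward each other. The forecaster pictured one continuous twisting and bonding motion, so it expected no intermediate and no plateau.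

Now walk the path yourself, from the reactant end. You need two conventions. On energies, what follows is electronic energy at B3LYP-D3(BJ)/def2-SVP in the gas phase wherever nothing else is named, with each barrier counted from the minimum at the reactant end of the path. On the bonding, the charges are IAO charges and the bond orders are of Wiberg's kind, in the IAO basis.

Where do the two termini stand at the start of the stretch? The calculation finds that 2% into the stretch of the path in which the bonds change, the electronic energy at B3LYP-D3(BJ)/def2-SVP in the gas phase stands at 42.6 kcal/mol above the minimum at the reactant end of the path; C1-C4 is 2.62 Å long (bond order 0.11).

Where does the top lie? The calculation places it such that the transition state lies at 44% of the stretch of the path in which the bonds change. The climb to it comes out as a barrier in electronic energy above the minimum at the reactant end of the path at B3LYP-D3(BJ)/def2-SVP in the gas phase that comes to 55.0 kcal/mol. Right beside it, on the same geometry, stands a barrier in electronic energy above the minimum at the reactant end of the path at ωB97M-V/def2-TZVP//B3LYP-D3(BJ)/def2-SVP in the gas phase that comes to 55.2 kcal/mol. On the height: the blind forecast of 39.0 kcal/mol for the barrier in electronic energy above the minimum at the reactant end of the path at B3LYP-D3(BJ)/def2-SVP in the gas phase lies 16.0 kcal/mol under the calculated value.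

How far has the ring-closing bond come by then? Keep your eye on C1-C4 alone. According to the calculation, C1-C4 reaches half of its change at 52% of the stretch of the path in which the bonds change. On the position of the top: the blind forecast that the transition state would be late does not hold: judged by how far the bond changes have come, the transition state is central.

Now go past the summit toward the ring and look again at the distance between the termini. There the calculation finds that 77% into the stretch of the path in which the bonds change, the electronic energy at B3LYP-D3(BJ)/def2-SVP in the gas phase stands at 45.6 kcal/mol above the minimum at the reactant end of the path; C1-C4 is 1.90 Å long (bond order 0.71).

One question is left for you. Does the path pause anywhere along the way? On the shape of the path: the blind forecast that the path would run in one stage holds: along the path the bonds change in one stage.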